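Exam question: for the step `C[C:6](=[CH2:1])[C:4](F)=[CH2:3].c1coc(C[CH:2]=[O:5])c1>>C[C:6]1=[C:4](F)[CH2:3][C@H:2](Cc2ccco2)[O:5][CH2:1]1`, how far does the barrier of this one saddle point differ from one level of theory to the next?

At the saddle point, six atoms form the ring in which the bonds change: C1, C6, C4, C3, C2 and O5. The transition state is exo. C1, C6, C4 and C3 are the four carbons of the diene, with the fluorine on C4 and the methyl group on C6. C2 and O5 are the carbon and oxygen of the aldehyde group, and C2 is linked through a methylene group to the furan ring. Two bonds form, C3-C2 and C1-O5. C4-C6 rises to a double bond. C3-C4 drops to a single bond, as do C6-C1 and C2-O5. The product carries a new six-membered ring with one oxygen in it, and C4 and C6 keep their substituents.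

The step drawn here, read from left to right, is a hetero-Diels-Alder reaction of a diene with a heterodienophile.

The saddle point and the minima on both sides were optimised at B3LYP-D3(BJ)/def2-SVP, and every other level is a single point on those geometries. What does each of the four other levels do to the barrier, and in which direction? How high is the barrier at each level? What energy does each level assign to the whole step?

For all that comes next, unless the sentence names something else, read every energy as electronic energy at B3LYP-D3(BJ)/def2-SVP in the gas phase and every barrier as measured from the separated molecules.

A change of basis set comes first: set against B3LYP-D3(BJ)/def2-SVP, B3LYP-D3(BJ)/6-31G(d)//B3LYP-D3(BJ)/def2-SVP lowers the barrier, counted from the separated molecules, by 1.3 kcal/mol; both barriers are in electronic energy in the gas phase. A further basis set comes next: set against B3LYP-D3(BJ)/def2-SVP, B3LYP-D3(BJ)/def2-TZVP//B3LYP-D3(BJ)/def2-SVP raises the barrier, counted from the separated molecules, by 3.8 kcal/mol; both barriers are in electronic energy in the gas phase. Then comes a change of functional with a change of basis set beside it: set against B3LYP-D3(BJ)/def2-SVP, M06-2X/6-31G(d)//B3LYP-D3(BJ)/def2-SVP raises the barrier, counted from the separated molecules, by 2.5 kcal/mol; both barriers are in electronic energy in the gas phase. Last comes a change of functional on the original basis set: set against B3LYP-D3(BJ)/def2-SVP, PBE0-D3(BJ)/def2-SVP//B3LYP-D3(BJ)/def2-SVP lowers the barrier, counted from the separated molecules, by 2.0 kcal/mol; both barriers are in electronic energy in the gas phase.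

Now the barriers themselves, in the same order of levels: on the geometries optimised at B3LYP-D3(BJ)/def2-SVP, the saddle point's and those of the minima on both sides, the barrier in electronic energy above the separated molecules in the gas phase comes to 18.0 kcal/mol at B3LYP-D3(BJ)/def2-SVP, 16.7 kcal/mol at B3LYP-D3(BJ)/6-31G(d), 21.8 kcal/mol at B3LYP-D3(BJ)/def2-TZVP, 20.5 kcal/mol at M06-2X/6-31G(d) and 16.0 kcal/mol at PBE0-D3(BJ)/def2-SVP.

The energy of the whole step remains. The calculation assigns the step a -29.3 kcal/mol reaction energy at B3LYP-D3(BJ)/def2-SVP in the gas phase, in electronic energy, between the separate, relaxed molecules of the two sides. The first single point gives a -29.7 kcal/mol reaction energy at B3LYP-D3(BJ)/6-31G(d)//B3LYP-D3(BJ)/def2-SVP in the gas phase, in electronic energy, between the separate, relaxed molecules of the two sides, and the second gives a -23.3 kcal/mol reaction energy at B3LYP-D3(BJ)/def2-TZVP//B3LYP-D3(BJ)/def2-SVP in the gas phase, in electronic energy, between the separate, relaxed molecules of the two sides. The remaining two single points give a -35.4 kcal/mol reaction energy at M06-2X/6-31G(d)//B3LYP-D3(BJ)/def2-SVP in the gas phase, in electronic energy, between the separate, relaxed molecules of the two sides and a -38.0 kcal/mol reaction energy at PBE0-D3(BJ)/def2-SVP//B3LYP-D3(BJ)/def2-SVP in the gas phase, in electronic energy, between the separate, relaxed molecules of the two sides.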